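`[H]/[N:2]=[C:5](\C=O)C[C:3](=C)[CH2:1][OH:8]`

The bonds to make and break run between the named atoms C1, C3, C5, N2, O8 and H8 of this reaction: `[H]/[N:2]=[C:5](\C=O)C[C:3](=C)[CH2:1][OH:8]>>[O:8]=[CH2:1].C=[C:3]1C[C:5]1(C=O)[NH2:2]`. In this step a carbon-carbon bond forms, a hydrogen-nitrogen bond forms, a carbon-carbon bond breaks, a hydrogen-oxygen bond breaks, a carbon-oxygen single bond becomes a double bond and a carbon-nitrogen double bond becomes a single bond; the steps of its class, steps that start from one molecule, taken from a public data set and computed anew, all share this pattern of bonds between the same elements. Membership goes by the changing bonds and by which of them share an atom, not by what else the molecule bears; the largest member has 10 non-hydrogen atoms. The starting material is one open chain, and nothing in the drawing carries a formal charge. At one end of the chain stands the imine carbon C5, double-bonded to N2, and N2 carries one hydrogen of its own. C5 also bears a formyl group and a methylene carbon that links it to C3. C3 is an alkene carbon: it carries a terminal methylene by a double bond, that methylene link, and C1. C1 is a methylene carbon, and it bears the hydroxyl group made up of O8 and H8. In the step, C1-C3 breaks and O8-H8 breaks, while C1-O8 rises to a double bond. C1 and O8 end up in formaldehyde, a molecule of its own. H8 ends up on N2 in the new N2-H8 bond, and C5-N2 drops to a single bond. At the saddle point the reacting atoms H8, O8, C1, C3, C5 and N2 form a ring of six atoms. The new C5-C3 bond closes a three-membered ring in the second product, made of C5, C3 and the methylene carbon that linked them. In that ring C5 bears the formyl group and an amino group, with two hydrogens on N2, and C3 bears the exocyclic methylene. The two barriers told here count from the minimum at the reactant end of the path; in this class one molecule passes through the saddle point; all at B3LYP-D3(BJ)/def2-SVP, geometries and harmonic frequencies too, as an ideal gas at 298.15 K and 1 atm. A free energy of activation holds more than the electronic barrier: the changes in zero-point energy and thermal enthalpy, and the entropy change times minus the temperature. For this step the calculation gives 64.8 kcal/mol in electronic energy and 61.9 kcal/mol in free energy: its correction is -2.9 kcal/mol. Four in five of 30 counted steps of the class show a correction from -4.2 kcal/mol to -1.8 kcal/mol, median -2.8 kcal/mol; this step's correction lies inside that range. With 2.8 kcal/mol taken off, the electronic barrier met the barrier in free energy within 1.4 kcal/mol in at least four of five counted steps; the same serves for a further step of the class. On this step the rule predicts 62.0 kcal/mol, the calculation finds 61.9 kcal/mol, 0.1 kcal/mol away, inside the margin.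

How often such an estimate holds was counted on some computed cases of the class; for further cases it may hold less often.

With the geometries unchanged, a better level, ωB97M-V/def2-TZVP, gives this step an electronic barrier of 73.0 kcal/mol.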